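Student: How does the outer oxygen of this peracid reach the double bond, and how high is the climb on the way?

Tutor: Start with the drawing, `N#CC[CH:10]=[CH2:4].N#Cc1cccc([C:2](=[O:5])[O:3][OH:7])c1>>N#CC[C@H:10]1[CH2:4][O:7]1.N#Cc1cccc([C:2]([OH:5])=[O:3])c1`. C10 carries the cyanomethyl group, and C4 is the methylene end of the double bond. In the peracid, O7 is bonded to O3 and to H7. C2 carries O5 as its double-bonded oxygen and O3 as its single-bonded one, and C2 sits on a benzene ring that also bears a cyano group.

As drawn, from left to right, this step is an epoxidation of an alkene by a peracid (the Prilezhaev reaction).

Now read off the bonds. C4-O7 and C10-O7 form, H7-O5 forms, and O7-O3 and O7-H7 break. C4-C10 drops to a single bond, C2-O5 drops to a single bond, and O3-C2 rises to a double bond.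

Next, consider what one would expect from these structures. The forecaster reasoned that all these changes pass through a single transition state. It expected one stage and no intermediate. The forecaster expected the cyano group near the double bond to make the alkene less nucleophilic and to raise the barrier. It reasoned that the cyano group on the ring should make the peroxy oxygen more electrophilic and partly compensate. The forecaster expected a barrier somewhat above that of a plain alkyl alkene. It reasoned that the more substituted C10 should tolerate partial positive charge better. The forecaster concluded that C4-O7 should form before C10-O7. The forecaster judged that the transition state should be central, with O7-O3 stretched and the carbon-oxygen bonds and the proton transfer still incomplete.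

Now we can turn to the calculation, where energies are given in electronic energy at B3LYP-D3(BJ)/def2-SVP in the gas phase and a barrier is counted from the complex of the two partners, unless something else is named. By bond order is meant the Wiberg bond order in the IAO basis, by charge the IAO charge.

Let us follow the path from the reactant end. Look at O7, C4 and C10. In the calculation, at 4% of the stretch of the path in which the bonds change, the electronic energy at B3LYP-D3(BJ)/def2-SVP in the gas phase is 10.0 kcal/mol above the complex of the two partners, with C4-O7 at 2.48 Å (bond order 0.05), C10-O7 at 2.37 Å (0.06), H7-O5 at 1.72 Å (0.10), O7-H7 at 0.99 Å (0.75), O7-O3 at 1.48 Å (0.91).

Where does the transition state lie? 42% of the stretch of the path in which the bonds change lies before the transition state.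

How high is the barrier? The calculation gives a barrier of 28.6 kcal/mol in electronic energy above the complex of the two partners at ωB97M-V/def2-TZVP//B3LYP-D3(BJ)/def2-SVP in the gas phase. Beside it stands a barrier of 20.0 kcal/mol in electronic energy above the complex of the two partners at B3LYP-D3(BJ)/def2-SVP in the gas phase. The blind forecast of 17.0 kcal/mol for the barrier in electronic energy above the complex of the two partners at B3LYP-D3(BJ)/def2-SVP in the gas phase turned out 3.0 kcal/mol too low.

For the shape of the path, the blind forecast that the path would run in one stage holds: the path runs in one stage. The blind forecast that the transition state would be central does not hold: at the transition state the several forming and breaking bonds stand, on average, at 29% of their change in bond order; under 40% counts as early and over 60% as late, so it is early; the per cent of the stretch measures something else, the place on the way.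

Do the bonds change together or one after the other? Along the path O7-H7 lags behind O7-O3, and along the path C10-O7 changes before H7-O5. Along the path H7-O5 and O7-H7 change together. On the two carbon-oxygen bonds, the blind forecast that C4-O7 would change before C10-O7 along the path has the numbers leaning against it: they put C10-O7 ahead, though not by enough on every measure for a firm call.

Now look at H7, between O7 and O5. At 75% of the stretch of the path in which the bonds change, the electronic energy at B3LYP-D3(BJ)/def2-SVP in the gas phase is 6.3 kcal/mol above the complex of the two partners, with C4-O7 at 1.82 Å (bond order 0.67), C10-O7 at 1.69 Å (0.71), H7-O5 at 1.42 Å (0.32), O7-H7 at 1.13 Å (0.54), O7-O3 at 2.12 Å (0.14).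

At 75% of that stretch the path is not yet at its end: the energy there lies 62.8 kcal/mol above the minimum at the product end of the path. The whole step has a reaction energy that comes to -56.5 kcal/mol in electronic energy between the minima at the two ends of the path at B3LYP-D3(BJ)/def2-SVP in the gas phase.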